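Question: for the step `C=C[CH2:8][C:6](=[C:3]=O)[NH2:5]>>C=C[CH2:8][C:3](=O)[C-:6]=[NH2+:5]`, how high is the barrier, how long are the two changing bonds to C8 at the saddle point, and where along the path does that saddle point lie?

On seeing the structures, the forecaster thought of a shift of the allyl group from one carbon to its neighbour. As drawn, the reactant `C=C[CH2:8][C:6]([NH2:5])=[C:3]=O` carries the methylene carbon C8 on C6, the carbon that also bears the amino nitrogen N5 and is doubly bonded to C3. In the product `C=C[CH2:8][C:3](=O)[C-:6]=[NH2+:5]` the same methylene carbon sits on C3, which is now a ketone carbon, and C6 is drawn with a negative formal charge next to a positively charged N5. The bond C8-C3 forms and the bond C8-C6 breaks. The reacting atoms C8, C6 and C3 make up a ring of three atoms at the transition state.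

The forecaster reasoned that the product is an acyl carbene with an amino group on the carbene carbon. It reasoned that the step is therefore the reverse of the rearrangement that turns a carbonyl carbene into a ketene. That other direction was thought to be easy and strongly energy-releasing, so the direction asked about here should cost a great deal of energy. The forecaster argued that the lone pair on the nitrogen would steady the carbene end and bring the cost down somewhat. The forecaster judged the allyl group to be a good migrating group, since its bond to C6 was thought to be rather weak. Even with these helps, the forecaster expected a high barrier, because the starting ketene was thought to be much the more stable partner. From the same argument the forecaster concluded that the transition state would look like the carbene product. The new bond to C3 should then already be fairly short and the old bond to C6 should be well stretched, with C8 expected to bridge both carbons while standing closer to C3.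

Now the calculation, beginning with the geometry. The starting point for the breaking bond is C8-C6 measuring 1.52 Å at the reactant end of the path, and the end point for the new bond is C8-C3 measuring 1.53 Å at the product end of the path. Between these two minima, the path runs in one stage. The optimised saddle point has C8-C3 measuring 2.01 Å at the transition state. On this distance, the forecast of 1.80 Å for C8-C3 is 0.21 Å shorter than the calculated value. The other side of the three-atom ring shows C8-C6 measuring 2.17 Å. The forecast of 2.00 Å for C8-C6 is 0.17 Å shorter than the calculated value.

The next question is how much bonding C8 keeps to each of its two partners. A word on definitions comes here: bond orders are Wiberg bond orders in the IAO basis and charges are IAO charges, at B3LYP-D3(BJ)/def2-SVP. The migrating carbon is tied to its neighbours through C8-C3 with a bond order of 0.38 at the transition state and C8-C6 with a bond order of 0.31. Within the framework that C8 travels across, the computed structure has C6-N5 with a bond order of 1.38 and C6-C3 with a bond order of 1.61. Counted as progress, C8-C3 stands at 39% of its change in bond order, while C8-C6 stands at 69% of its change in bond order. Over both bonds, the two forming and breaking bonds have made 54% of their change in bond order on average. As for the place of the saddle point on the path, the blind forecast that the transition state would be late does not hold: this is a central transition state.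

What remains is the energy. The convention is this: unless something else is named, an energy here is an electronic energy at ωB97M-V/def2-TZVP on geometries from B3LYP-D3(BJ)/def2-SVP in the gas phase, and a barrier is counted from the minimum at the reactant end of the path. The product minimum is reached with a reaction energy of 19.3 kcal/mol in electronic energy between the minima at the two ends of the path at ωB97M-V/def2-TZVP//B3LYP-D3(BJ)/def2-SVP in the gas phase. Two further functionals on the same geometries can be set beside the reference value. One is a barrier in electronic energy above the minimum at the reactant end of the path at B3LYP-D3(BJ)/def2-SVP in the gas phase that comes to 39.9 kcal/mol. Another is a barrier in electronic energy above the minimum at the reactant end of the path at M06-2X/def2-TZVP//B3LYP-D3(BJ)/def2-SVP in the gas phase that comes to 43.6 kcal/mol. The answer to the question of height is a barrier in electronic energy above the minimum at the reactant end of the path at ωB97M-V/def2-TZVP//B3LYP-D3(BJ)/def2-SVP in the gas phase that comes to 44.6 kcal/mol. Against that value, the blind forecast of 45.0 kcal/mol for the barrier in electronic energy above the minimum at the reactant end of the path at ωB97M-V/def2-TZVP//B3LYP-D3(BJ)/def2-SVP in the gas phase lies 0.4 kcal/mol over the calculated value and counts as a hit.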